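`COc1ccc([C:5]2=[CH:9][C@H:7](C)[S:3](=O)(=O)[CH2:2]2)cc1>>COc1ccc([C:5](/[CH:9]=[CH:7]/C)=[CH2:2])cc1.O=[S:3]=O`

`C[Si](C)(C)O[C:5]1=[CH:9][C@@H:7](C)[S:3](=O)(=O)[CH2:2]1>>C[Si](C)(C)O[C:5](/[CH:9]=[CH:7]/C)=[CH2:2].O=[S:3]=O`

The two reactions shown share their class: either one, taken from left to right as drawn, is a cheletropic loss of sulfur dioxide from a 3-sulfolene to a diene.

Same in both members: the left-hand side is one molecule built on a single five-membered ring of one sulfur and four carbons. In ring order the atoms are S3, C2, C5, C9, C7. S3 carries two oxygens, C7 carries a methyl group, and C5 and C9 share a double bond. The right-hand side is two separate molecules in each case. One is sulfur dioxide, made of S3 and its two oxygens. The other is an open-chain diene whose backbone reads C2, C5, C9, C7, with a methylene end at C2 and the methyl group still on C7.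

Bond changes, the same for both: C7-S3 breaks and C2-S3 breaks, so the ring is open on the right-hand side. C5-C2 rises to a double bond, C7-C9 rises to a double bond, and C9-C5 drops to a single bond.

The one changed group is the one on C5. In the 4-methoxyphenyl member, C5 is bonded to a carbon of a benzene ring with a methoxy group at the para position. In the trimethylsiloxy member, C5 is bonded to an oxygen, and that oxygen carries a silicon with three methyl groups. On the left-hand side the group sits on a ring atom whose two bonds C5-C2 and C9-C5 both change, and C2 stands between C5 and S3. On the right-hand side it sits on C5 again, the inner diene carbon between C2 and C9.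

The reaction energies compared are electronic ones, for the gas phase; either member's reaction energy is a difference between the separate, relaxed molecules of the two sides: right-hand side less left-hand side; the structures of reactants and products were optimised once, at B3LYP-D3(BJ)/def2-SVP, and both levels use them; lower means more negative or less positive, and a lower member is named only where the two differ by more than 1.0 kcal/mol.

For the reaction energy at B3LYP-D3(BJ)/def2-SVP the calculation returns 11.1 kcal/mol for the 4-methoxyphenyl member and 8.6 kcal/mol for the trimethylsiloxy member, so that the trimethylsiloxy member lies 2.5 kcal/mol lower.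

At B3LYP-D3(BJ)/def2-TZVP, 14.9 kcal/mol is computed as the reaction energy of the 4-methoxyphenyl member, 11.5 kcal/mol as that of the trimethylsiloxy member; the two differ by 3.4 kcal/mol, with the trimethylsiloxy member the lower.

Subtracting the 4-methoxyphenyl member's reaction energy from the trimethylsiloxy member's gives the energy of a formal exchange: the trimethylsiloxy member's reaction forwards, the 4-methoxyphenyl member's backwards.

The 4-methoxyphenyl member's reaction energy shifts by +3.8 kcal/mol between B3LYP-D3(BJ)/def2-SVP and B3LYP-D3(BJ)/def2-TZVP; the trimethylsiloxy member's shifts by +2.9 kcal/mol; that takes the difference from -2.5 kcal/mol to -3.4 kcal/mol: a change of 0.9 kcal/mol.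

From 294 reactions of this class 438 pairs were formed and counted: 0.6 kcal/mol is the median size of a difference's change, 4.2 kcal/mol that of a reaction energy's shift; in eight pairs out of ten the change is 1.3 kcal/mol or less; 330 pairs can be ranked at B3LYP-D3(BJ)/def2-SVP, and at B3LYP-D3(BJ)/def2-TZVP the ranking is unchanged in 299, reversed in none and lost, as too close, in 31; this pair is one of the pairs counted for the class.

For one more pair from the class, the difference at B3LYP-D3(BJ)/def2-TZVP can be put equal to the one at B3LYP-D3(BJ)/def2-SVP, a rule that is off by 1.3 kcal/mol or less eight times out of ten; the ranking is kept in 299 of 330 ranked pairs; for a single reaction energy the median shift is 4.2 kcal/mol: at least twice a difference's 0.6 kcal/mol; the counts compare one setting with the other and give no verdict on either level.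

This pair's own difference changes by 0.9 kcal/mol between the two settings, within the rule's 1.3 kcal/mol; at B3LYP-D3(BJ)/def2-SVP as at B3LYP-D3(BJ)/def2-TZVP, the lower reaction energy belongs to the trimethylsiloxy member.

How often such an estimate holds was counted on some computed cases of the class; for further cases it may hold less often.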